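In `N#Cc1cccc([C@:9]23O[C@H:1]([CH:8]=[CH:5]2)[C:3](C(F)(F)F)=[C:7]3C(F)(F)F)c1>>N#Cc1cccc(-[c:9]2o[cH:1][c:3](C(F)(F)F)[c:7]2C(F)(F)F)c1.[CH:5]#[CH:8]`, which bonds have to be made and broken, and how high is the barrier on the way?

Start with the bonds. Two bonds have to break, C9-C5 and C1-C8, and no bond forms between atoms that were apart in the reactant. Every other change is one of order among bonds already present: C9-C7 rises to a double bond, C3-C1 rises to a double bond, C8-C5 rises to a triple bond and C7-C3 drops to a single bond.

Now read the reactant, `N#Cc1cccc([C@@:9]23[CH:5]=[CH:8][C@@H:1](O2)[C:3](C(F)(F)F)=[C:7]3C(F)(F)F)c1`. C9 and C1 are the two bridgeheads of a bicycle, and three bridges join them: a single oxygen atom, the two-carbon unit C8-C5 and the two-carbon unit C7-C3. C9 carries a phenyl ring with a cyano group in the meta position, and C1 carries a hydrogen. C7 and C3 each carry a trifluoromethyl group, while C8 and C5 each carry a hydrogen. Walk round C9, C7, C3, C1, C8 and C5 and you have a six-membered carbon ring with two double bonds, C7-C3 and C8-C5, facing each other across it.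

Cut C9-C5 and C1-C8 and the unit C8-C5 comes away whole, with a hydrogen on each carbon: that is acetylene, `C#C`. The two carbon-oxygen bonds of the bridge stay in place, so the oxygen, C9, C7, C3 and C1 remain as a five-membered ring. C9 and C1 are each left with one carbon neighbour in that ring, and each now shares a double bond with it. The product is the furan `N#Cc1cccc(-[c:9]2o[cH:1][c:3](C(F)(F)F)[c:7]2C(F)(F)F)c1`, with the phenyl ring on C9, the hydrogen on C1 and the two trifluoromethyl groups side by side on C7 and C3. Read backward, the step is a Diels-Alder addition of acetylene across C9 and C1 of this furan.

That leaves the height of the barrier.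

No structure was relaxed in a solvent: each number there rests on single points at the gas-phase geometries and is set against the gas phase; energies are electronic, at B3LYP-D3(BJ)/def2-SVP, the barrier counted from the minimum at the reactant end of the path; 0.5 kcal/mol or less counts as about the same. The calculation finds a barrier of 34.2 kcal/mol in the gas phase. In acetonitrile the conductor-like model raises the barrier by 0.3 kcal/mol and SMD raises it by 1.2 kcal/mol: the first counts as about the same as in the gas phase. In toluene the conductor-like model raises the barrier by 0.1 kcal/mol and SMD raises it by 1.2 kcal/mol: the first counts as about the same as in the gas phase. Acetonitrile and toluene leave the barrier about where the other does, 0.2 kcal/mol apart, both in the conductor-like model. By charge is meant the IAO charge. The labelled atoms are the carbons C9, C7, C3, C1, C8 and C5 of the drawn bicycle: at them C9-C5 and C1-C8 break, C9-C7 and C3-C1 rise to double bonds, C8-C5 rises to a triple bond and C7-C3 drops to a single bond. At the transition state the labelled atoms bear 0.15 e more charge, signs aside, than at the reactant end of the path. Of every 100 steps computed alike whose labelled atoms bear over 0.10 e more charge, signs aside, at the transition state, acetonitrile in the conductor-like model lowers the barrier in 62, leaves it about the same in 21 and raises it in 17: this step is one of the 21 with about the same barrier; in SMD acetonitrile raises this step's barrier.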